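`COCc1ccc(/[C:9](=[N:3]\C)[N:7]=[N+:1]=[N-:2])cc1`

Which bonds have to be made and broken among N3, C9, N7, N1 and N2? The reaction as drawn is `COCc1ccc(/[C:9](=[N:3]\C)[N:7]=[N+:1]=[N-:2])cc1>>COCc1ccc(-[c:9]2[n:3](C)[n:2][n:1][n:7]2)cc1`.

As drawn, from left to right, this step is an azide-tetrazole ring closure.

What is the molecule on the left? It is `C/[N:3]=[C:9](/[N:7]=[N+:1]=[N-:2])c1ccc(COC)cc1`. C9 has a double bond to N3 and a single bond to N7. N7 is the inner end of the azide group, a chain of three nitrogens in which N1 is the middle atom and N2 the terminal one. N1 bears the formal positive charge and N2 the formal negative charge.

What is the molecule on the right? It is `COCc1ccc(-[c:9]2[n:7][n:1][n:2][n:3]2C)cc1`. This molecule holds a five-membered ring of one carbon and four nitrogens, and it carries no formal charge. The ring runs from C9 to N3, on to N2, N1 and N7, and back to C9.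

What sits at the reacting atoms? N3 bears a methyl group. C9 bears a benzene ring, which has a methoxymethyl group para to C9. On the left, N2 has N1 as its one partner.

Which bond is new? N3-N2 forms, and this bond closes the ring. N2 now has two partners, and N3 has three single bonds, to the methyl carbon, to C9 and to N2.

Which bonds are gone, and which are redrawn? No bond marked as broken appears in the drawing: no pair of atoms joined on the left is parted on the right. N3-C9 drops to a single bond. C9-N7 rises to a double bond. N7-N1 drops to a single bond.

The comparison is of electronic energies in the gas phase; by reaction energy is meant the difference between the reactant and the product, each at its lowest located minimum; the geometries come from B3LYP-D3(BJ)/def2-SVP and stay the same at both levels.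

This step's reaction energy reads -20.9 kcal/mol at M06-2X/def2-TZVP and -23.6 kcal/mol at ωB97M-V/def2-TZVP, a shift of -2.7 kcal/mol.

In this class, with 401 steps counted, the shift has a median of -2.4 kcal/mol, eight of ten from -2.9 kcal/mol to -2.2 kcal/mol; this step, one of those counted, lies inside that span.

As to a further step of the class, the class's rule gives that step's reaction energy at ωB97M-V/def2-TZVP as the one at M06-2X/def2-TZVP less 2.4 kcal/mol; 0.5 kcal/mol is the margin, that span's farthest reach from its median; the margin tells how well the one level can stand in for the other in this class, not how accurate either is.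

On this step: -20.9 kcal/mol less 2.4 kcal/mol gives -23.3 kcal/mol; the value computed at ωB97M-V/def2-TZVP is -23.6 kcal/mol, a gap of 0.3 kcal/mol, inside the margin.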